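The forecaster could see the structures and was told which bonds change. It could see no number of the calculation.

The step as drawn is `o1c2c(cccc2)cc(c1=O)-c1nc2ccccc2n1C([CH2:5][Cl:4])=O.N(C)C(=O)[C@@H](NC(C)=O)C[S-:2]>>C([CH2:5][S:2]C[C@@H](C(NC)=O)NC(C)=O)(=O)n1c(-c2c(oc3c(c2)cccc3)=O)nc2c1cccc2.[Cl-:4]`. As drawn, the step is a displacement of chloride from a chloroacetamide by a thiolate. In the substrate, C5 carries Cl4 and is bonded to a carbonyl carbon, which is also bonded to a ring nitrogen. In the cysteine thiolate, S2 carries the negative charge. C5-S2 forms and C5-Cl4 breaks.

How high should the barrier be? The forecaster reasoned that the acylated benzimidazole should behave as a strongly electron-poor amide. It reasoned that the pi-star orbital of the carbonyl group should mix with the carbon-chlorine antibonding orbital and stabilise the developing charge. The forecaster argued that the thiolate should also be stabilised by contacts with the substrate before reaction. It expected part of that stabilisation to be given up as sulfur turns for backside attack, and that this should raise the barrier. The forecaster concluded with one figure for the barrier from these two effects.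

What should the transition state look like? The forecaster expected an exothermic reaction from the strong new carbon-sulfur bond and the good leaving group. It inferred an early transition state from that. The carbon-chlorine bond should be only moderately stretched there, and the forming bond from C5 to S2 should be long.

Now the energy. OrbMol v2 (a neural network potential) produced both geometries and energies. Barriers count from the two partners' complex, as gas-phase electronic energy, unless said otherwise. The computation finds a barrier of 9.0 kcal/mol; the blind guess of 8.0 kcal/mol for the barrier was 1.0 kcal/mol too low. The path was followed from a single starting conformer.

What does the saddle point look like? Charges and Wiberg bond orders were taken from GFN2-xTB. The structure carries a bond order of 0.35 for C5-S2 in the transition structure and a bond order of 0.49 for C5-Cl4. Its three reacting atoms show S2-C5-Cl4 at 177° at the saddle. On charge, the cysteine thiolate has given up charge at the transition state, and the substrate has taken up charge at the saddle point.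

What of the bond to chlorine? The substrate shows C5-Cl4 measuring 1.81 Å in the path's first minimum. Next comes C5-Cl4 at 2.20 Å at the saddle point, and the guess of 2.22 Å for C5-Cl4 turned out 0.02 Å too long.

What of the bond to sulfur? The new bond measures C5-S2 at 1.83 Å at the end of the path. Beside it stands C5-S2 at 2.44 Å at the transition state, and the guess of 2.55 Å for C5-S2 came out 0.11 Å too long. The potential approximates ωB97M-V/def2-TZVPD.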